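At the reactant end of the path stands `CC1=CS[C@H]1c1ccco1`, a four-membered ring of one sulfur atom and three carbon atoms. Its atoms carry labels in the drawn reaction, `C[C:7]1=[CH:6][S:8][C@H:1]1c1ccco1>>C/[C:7]([CH:6]=[S:8])=[CH:1]\c1ccco1`. S8 is joined to C1 and to C6; C6 holds one hydrogen and a double bond to C7; C7 bears the methyl group and is joined by a single bond to C1. C1 holds one hydrogen and the furan ring, and it is the stereocentre of the reactant. Across the arrow, S8-C1 breaks, and this is the one bond drawn as lost. No atom gains a new neighbour. S8-C6 rises to a double bond, C7-C1 rises to a double bond, and C6-C7 drops to a single bond. The furan ring and the methyl group are drawn alike on both sides. The product `C/[C:7]([CH:6]=[S:8])=[CH:1]\c1ccco1` is an open chain: sulfur at one end, doubly bonded to C6, and the furan ring at the other, on C1.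

The step drawn here, read from left to right, is a four-electron ring opening of a 2H-thiete.

What follows is electronic energy at B3LYP-D3(BJ)/def2-SVP in the gas phase, with each barrier counted from the minimum at the reactant end of the path, wherever nothing else is named. Throughout, by bond order is meant the Wiberg bond order in the IAO basis, by charge the IAO charge.

The bond to look at along the path is S8-C1, which joins sulfur to the carbon bearing the furan ring. 2% into the stretch of the path in which the bonds change, the electronic energy at B3LYP-D3(BJ)/def2-SVP in the gas phase stands at 4.8 kcal/mol above the minimum at the reactant end of the path; S8-C1 is 2.03 Å long (bond order 0.87).

Where does the transition state lie? The transition state lies at 52% of the stretch of the path in which the bonds change. How high is the barrier? The calculation gives a barrier of 13.8 kcal/mol at B3LYP-D3(BJ)/def2-SVP in the gas phase, in electronic energy, above the minimum at the reactant end of the path. Beside it stands a barrier of 22.7 kcal/mol at ωB97M-V/def2-TZVP//B3LYP-D3(BJ)/def2-SVP in the gas phase, in electronic energy, above the minimum at the reactant end of the path.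

How far has the bond change come at the transition state? Judged by how far the bond change has come at the transition state, 52% (under 40% early, over 60% late), the transition state is central; the per cent of the stretch says where it lies on the way, which is another measure. The path runs in one stage. At what point of the stretch has S8-C1 made half of its change? S8-C1 has made half of its change by 51% of the stretch of the path in which the bonds change.

Then S8-C1 comes up again, the bond between the sulfur atom and the carbon that carries the furan ring. 96% into the stretch of the path in which the bonds change, the electronic energy at B3LYP-D3(BJ)/def2-SVP in the gas phase stands at 5.2 kcal/mol above the minimum at the reactant end of the path; S8-C1 is 2.82 Å long (bond order 0.17).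

From the point at 96% of that stretch the energy has 18.1 kcal/mol yet to fall to the minimum at the product end of the path. The step as a whole carries a -12.9 kcal/mol reaction energy at B3LYP-D3(BJ)/def2-SVP in the gas phase, in electronic energy, between the minima at the two ends of the path. This step's reaction energy is better taken from ωB97M-V/def2-TZVP, which on the same geometries gives -4.0 kcal/mol.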